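In `CC(=O)O[c:6]1[cH:7]cc[c:4]([O:9][CH2:3][CH:2]=[CH2:8])[cH:5]1>>CC(=O)O[C:6]1=[CH:7]C=C[C:4](=[O:9])[C@H:5]1[CH2:8][CH:2]=[CH2:3]`, the bond to be made is C5-C8 and the bond to be broken is O9-C3. As drawn, from left to right, this step is a Claisen-type [3,3]-sigmatropic rearrangement of an allyl vinyl or allyl aryl ether, sulfide or amine. The reactant `[CH2:8]=[CH:2][CH2:3][O:9][c:4]1cc[cH:7][c:6](OC(C)=O)[cH:5]1` is a benzene ring with two oxygen substituents in a meta relation. C4 carries O9, the ether oxygen of the allyl group, and C6 carries the single-bonded oxygen of an acetate ester. C5 is the ring carbon between these two positions and bears one hydrogen; C7, the other ring neighbour of C6, also bears one hydrogen. The allyl chain runs from O9 through the methylene carbon C3 to C2, which bears one hydrogen and is double-bonded to the terminal methylene carbon C8. The two atoms of the new bond are therefore a ring carbon and the end of the chain, joined through the path C5, C4, O9, C3, C2, C8, and the bond that breaks is the middle bond of that path. Along the path, C4-O9 rises to a double bond, C3-C2 rises to a double bond, C2-C8 drops to a single bond and C5-C4 drops to a single bond. In the ring, C6-C5 drops to a single bond and C7-C6 rises to a double bond. At the saddle point, six of the eight labelled atoms, C5, C8, C2, C3, O9 and C4, form a ring with a boat shape, and C6-C5 and C7-C6 lie outside it. The product `[CH2:3]=[CH:2][CH2:8][C@@H:5]1[C:4](=[O:9])C=C[CH:7]=[C:6]1OC(C)=O` is a cyclohexadienone: C4 is now a ketone carbon, C5 is a saturated carbon bearing one hydrogen and the allyl group through C8, C3 is the new methylene end of that group, and the acetate oxygen stands on the new double bond at C6. The geometries come from B3LYP-D3(BJ)/def2-SVP; the barriers, electronic energies in the gas phase, count from the reactant at its lowest located minimum. The barrier of this step: 44.8 kcal/mol at M06-2X/def2-TZVP; 43.5 kcal/mol at ωB97M-V/def2-TZVP; the move, -1.3 kcal/mol. That move has a median of -1.1 kcal/mol in its class (2,091 steps computed alike) and runs from -1.6 kcal/mol to -0.2 kcal/mol in eight of ten: this step lies inside that span. The barrier at M06-2X/def2-TZVP with the class's median added came within 0.9 kcal/mol of the barrier at ωB97M-V/def2-TZVP in eight of ten or more of these steps: allow for as much on a next step of the class. Tried on this step: 43.7 kcal/mol expected, 43.5 kcal/mol found at ωB97M-V/def2-TZVP: off by 0.2 kcal/mol, inside the allowance.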